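`C[C:6](=[CH2:8])[C:5](C)=[O:1].C1C[CH:9]=[CH:2]O1`

Question: which bonds does this step make and lose, between which atoms, and what does the calculation say about its place in its class and about a further step of that class? A methyl group sits on C5 and another on C6, the ring oxygen sits on C2 and a ring methylene on C9, in the reaction `C[C:6](=[CH2:8])[C:5](C)=[O:1].C1C[CH:9]=[CH:2]O1>>C[C:6]1=[C:5](C)[O:1][C@H:9]2CCO[C@H:2]2[CH2:8]1`. As drawn, from left to right, this step is a hetero-Diels-Alder reaction of a heterodiene with an alkene. On the left stand two molecules. The ketone `[CH2:8]=[C:6](C)[C:5](C)=[O:1]` has O1 double-bonded to C5, and the neighbouring carbon C6 double-bonded to the methylene end C8. The other molecule, `[CH:9]1=[CH:2]OCC1`, is a five-membered ring of four carbons and one oxygen, with its double bond between C2 and C9. On the right stands one molecule, `C[C:6]1=[C:5](C)[O:1][C@H:9]2CCO[C@H:2]2[CH2:8]1`. Two bonds are new: C8-C2 forms and O1-C9 forms. C5-O1 drops to a single bond, C8-C6 drops to a single bond, C2-C9 drops to a single bond, and C6-C5 rises to a double bond. The new bonds close a six-membered ring of O1, C5, C6, C8, C2 and C9, which shares C2-C9 with the five-membered ring. C2 and C9 are drawn as stereocentres. The two levels differ in how the energy is computed, not in the structures: the geometries are those of B3LYP-D3(BJ)/def2-SVP; all energies are electronic energies in the gas phase; a reaction energy is the difference between the separate, relaxed molecules of the two sides. This step's reaction energy is -21.1 kcal/mol at B3LYP/def2-SVP and -27.8 kcal/mol at B3LYP-D3(BJ)/def2-SVP, a shift of -6.7 kcal/mol. Among the 174 steps counted for this class, the same change of level shifts the reaction energy by -6.8 kcal/mol in the median, by -8.8 kcal/mol to -5.6 kcal/mol in eight of ten; this step is among those counted and lies inside that span. For a further step in this class, take 6.8 kcal/mol off its reaction energy at B3LYP/def2-SVP to estimate the one at B3LYP-D3(BJ)/def2-SVP, with a margin of 2.0 kcal/mol, as far as that span reaches from the median; what the margin covers is the shift's spread among the counted steps, not the error of either level. Worked on this step, -21.1 kcal/mol less 6.8 kcal/mol makes -27.9 kcal/mol; at B3LYP-D3(BJ)/def2-SVP the calculation gives -27.8 kcal/mol, a gap of 0.1 kcal/mol, inside the margin.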